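`[CH:8]#[N+:6][NH-:4].COC[C:2](C)=[CH2:3]`

Notes to self on the bookkeeping of this cycloaddition. Two bonds have to be made: C8-C2 forms and N4-C3 forms. Nothing is broken outright as drawn. C2-C3 drops to a single bond, and the drawn triple bond C8-N6 ends up as the double bond of the product.

The partners are `[CH:8]#[N+:6][NH-:4]` and `COC[C:2](C)=[CH2:3]`. In the three-atom piece, C8 carries one hydrogen, N6 sits in the middle with the formal positive charge, and N4 is the terminal nitrogen with one hydrogen and the formal negative charge. In the alkene, C2 is the carbon that bears the methyl group and the methoxymethyl group, and C3 is the methylene end. So the carbon terminus C8 goes to the substituted carbon C2, and the nitrogen terminus N4 goes to the methylene carbon C3. The product is `COC[C@@:2]1(C)[CH:8]=[N:6][NH:4][CH2:3]1`, a five-membered ring in which C2 has become a quaternary stereocentre. At the saddle point the reacting atoms C8, N6, N4, C3 and C2 form a ring of five atoms.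

Questions to carry along the path. Where in the stretch of bond changes does the transition state lie? How far have the two new bonds come there, relative to each other? Do the bond changes run in one go or in separate stages? How high is the climb?

Conventions, so I do not mix things up when I reread this: the bond orders are of Wiberg's kind, in the IAO basis and the charges are IAO charges. For the energies, the level is B3LYP-D3(BJ)/def2-SVP in the gas phase and the energies are given in electronic energy, unless something else is named; a barrier is counted from the complex of the two partners.

Start at the top of the profile and look at the two gaps that have to close, carbon to carbon and nitrogen to carbon. 34% into the stretch of the path in which the bonds change, the electronic energy at B3LYP-D3(BJ)/def2-SVP in the gas phase stands at 13.1 kcal/mol above the complex of the two partners; C8-C2 is 2.30 Å long (bond order 0.25), N4-C3 is 2.40 Å long (0.24). As for the location, the transition state lies at 34% of the stretch of the path in which the bonds change, and judged by how far the bond changes have come, the transition state is early. Comparing the two new bonds at that point, C8-C2 and N4-C3 are about equally far along at the transition state.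

Next thing to check is where each forming bond passes its midpoint. In the calculation, C8-C2 reaches half of its change at 50% of the stretch of the path in which the bonds change, and N4-C3 reaches half of its change at 54% of that stretch. On the question of stages, along the path the bonds change in one stage.

Now move on to the product side of the top and look again at the same two distances and their bond orders, plus where the energy stands relative to the complex. 75% into the stretch of the path in which the bonds change, the electronic energy at B3LYP-D3(BJ)/def2-SVP in the gas phase stands at 12.7 kcal/mol below the complex of the two partners; C8-C2 is 1.78 Å long (bond order 0.80), N4-C3 is 1.99 Å long (0.74).

That leaves the height of the climb, which I want at both levels side by side. The path's own profile has a barrier of 13.1 kcal/mol in electronic energy above the complex of the two partners at B3LYP-D3(BJ)/def2-SVP in the gas phase. The single-point refinement on the same geometries comes out as a barrier of 14.1 kcal/mol in electronic energy above the complex of the two partners at ωB97M-V/def2-TZVP//B3LYP-D3(BJ)/def2-SVP in the gas phase.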